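We have on the board `Fc1ccc([C:6]#[N+:1][CH2-:9])cc1.C[C:8]#[C:7]CC#N>>C[C:8]1=[C:7](CC#N)[CH2:9][N:1]=[C:6]1c1ccc(F)cc1`. Let us start with the groups on the atoms that react. C6 carries the para-fluorophenyl ring and is triple-bonded to N1, which has a formal positive charge. On the other side of N1 stands C9, a methylene end with a formal negative charge. In the second molecule, C8 carries a methyl group and C7 carries a cyanomethyl group, so the two alkyne carbons have different neighbours. The cyano group at the end of that chain is drawn alike on both sides.

Now we pair the ends as the product shows them. The aryl-bearing C6 meets the methyl-bearing C8, and C6-C8 forms. The methylene end C9 meets C7, and C9-C7 forms. The product as drawn holds a five-membered ring with one nitrogen in it.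

The step drawn here, read from left to right, is a 1,3-dipolar cycloaddition of a nitrile ylide to an alkyne.

The saddle point of this step and the minima on both sides are optimised at B3LYP-D3(BJ)/def2-SVP, and every other level here is a single point on those geometries. The drawing gives us the atoms and the bonds, and we now have two open questions. How high is this saddle point above the starting molecules? And how far does that number differ from one level to another, with the structures left as they are?

The level is B3LYP-D3(BJ)/def2-SVP in the gas phase, the energies are given in electronic energy and a barrier is counted from the separated molecules, unless something else is named.

We take the shifts one level at a time, and the barriers after them. Set against B3LYP-D3(BJ)/def2-SVP, M06-2X/6-311+G(d,p)//B3LYP-D3(BJ)/def2-SVP raises the barrier, counted from the separated molecules, by 2.9 kcal/mol; both barriers are in electronic energy in the gas phase. Now the second of the two single-point levels. Set against B3LYP-D3(BJ)/def2-SVP, ωB97X-D/def2-TZVP//B3LYP-D3(BJ)/def2-SVP raises the barrier, counted from the separated molecules, by 4.1 kcal/mol; both barriers are in electronic energy in the gas phase.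

Where do the barriers themselves stand? With the saddle point and the minima on both sides kept as optimised at B3LYP-D3(BJ)/def2-SVP, the barrier in electronic energy above the separated molecules in the gas phase comes to 6.6 kcal/mol at B3LYP-D3(BJ)/def2-SVP, 9.5 kcal/mol at M06-2X/6-311+G(d,p) and 10.7 kcal/mol at ωB97X-D/def2-TZVP.

What about the two ends of the drawn equation, the starting molecules on one side and the ring on the other? For this step the calculation finds a reaction energy that comes to -90.6 kcal/mol in electronic energy between the separate, relaxed molecules of the two sides at B3LYP-D3(BJ)/def2-SVP in the gas phase. Next to it stands a reaction energy that comes to -91.0 kcal/mol in electronic energy between the separate, relaxed molecules of the two sides at M06-2X/6-311+G(d,p)//B3LYP-D3(BJ)/def2-SVP in the gas phase. Then comes a reaction energy that comes to -93.4 kcal/mol in electronic energy between the separate, relaxed molecules of the two sides at ωB97X-D/def2-TZVP//B3LYP-D3(BJ)/def2-SVP in the gas phase.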